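`C[C:9](=[O:3])/[CH:5]=[CH:6]\[O:2][CH:8]=O>>C/[C:9]([O:3][CH:8]=O)=[CH:5]/[CH:6]=[O:2]`

`COc1ccccc1[C:8](=O)[O:2]/[CH:6]=[CH:5]\[C:9](C)=[O:3]>>COc1ccccc1[C:8](=O)[O:3]/[C:9](C)=[CH:5]\[CH:6]=[O:2]`

As drawn, from left to right, either reaction is a 1,5-shift of an acyl group between the two oxygens of an enol ester of a 1,3-dicarbonyl compound.

One thing differs between the two structures: the group on C8 is hydrogen in the hydrogen member and a 2-methoxyphenyl group in the 2-methoxyphenyl member. The rest of the drawing is shared. Each reactant has a four-carbon chain: a methyl group on C9, a ketone with O3 on C9, then C5 double-bonded to C6, and O2 on C6. O2 is the ester oxygen linking C6 to C8, and C8 carries a carbonyl oxygen of its own. The hydrogen member's reactant is thus a formate of an enol, and the 2-methoxyphenyl member's reactant is a benzoate of that enol, with a methoxy group on the ring carbon next to the one bearing C8.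

In both members, O3-C8 forms and O2-C8 breaks, so the acyl group on C8 passes from O2 to O3. In the same step, C9-C5 rises to a double bond, C6-O2 rises to a double bond, O3-C9 drops to a single bond and C5-C6 drops to a single bond. The varied group sits directly on C8, the atom that gains the bond to O3 and loses the bond to O2. The methoxy group lies further off, on the ring, and none of its bonds changes as drawn.

In each product, C6 is an aldehyde carbon with O2 as its carbonyl oxygen, and C9 holds its methyl group and O3, now the ester oxygen. The hydrogen member gives a formate and the 2-methoxyphenyl member a benzoate, each an isomer of its reactant.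

The barriers are given in electronic energy, in the gas phase; the zero of both barriers is the reactant at its lowest located minimum; the energies at both levels rest on the geometries optimised at B3LYP-D3(BJ)/def2-SVP; which barrier is the lower is said only for gaps over 1.0 kcal/mol.

At M06-2X/def2-TZVP the barrier is 18.1 kcal/mol for the hydrogen member and 22.4 kcal/mol for the 2-methoxyphenyl member; between the two lies a gap of 4.3 kcal/mol, the hydrogen member being the lower.

At ωB97M-V/def2-TZVP, the hydrogen member has a barrier of 15.9 kcal/mol and the 2-methoxyphenyl member one of 19.4 kcal/mol: the hydrogen member has the lower barrier, by 3.5 kcal/mol.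

Set against M06-2X/def2-TZVP, ωB97M-V/def2-TZVP moves the hydrogen member's barrier by -2.2 kcal/mol and the 2-methoxyphenyl member's by -3.0 kcal/mol; taken as the 2-methoxyphenyl member's barrier less the hydrogen member's, the gap is +4.3 kcal/mol at M06-2X/def2-TZVP and +3.5 kcal/mol at ωB97M-V/def2-TZVP, a move of 0.8 kcal/mol.

With 311 pairs of 235 reactions of this class counted, a single barrier moves by a median of 2.3 kcal/mol, the gap of a pair by a median of 0.2 kcal/mol, signs left aside; eight of ten gaps stay within 0.4 kcal/mol; of the 170 pairs whose gap is called at M06-2X/def2-TZVP, the order at ωB97M-V/def2-TZVP is the same in 158, the reverse in none and too close to call in 12; this pair is among those counted.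

Should a further pair of this class come up, the estimate of the gap at ωB97M-V/def2-TZVP is the gap at M06-2X/def2-TZVP, to within 0.4 kcal/mol in eight cases of ten; a single barrier is another matter: its median move, 2.3 kcal/mol, is at least twice the gap's, 0.2 kcal/mol; these numbers leave aside how near either level comes to the truth.

This pair's own move of the gap, 0.8 kcal/mol, lies beyond the 0.4 kcal/mol that covers eight cases of ten; the hydrogen member has the lower barrier at M06-2X/def2-TZVP and at ωB97M-V/def2-TZVP alike: the order holds.

How often such an estimate holds was counted on some computed cases of the class; for further cases it may hold less often.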